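Start with what hangs on the reacting atoms in `C#[C:9][CH:7](N)/[C:8](O)=[N:6]/C`. C7 is a saturated carbon that carries one hydrogen, an amino group and the ethynyl group, whose inner carbon is C9. Next to C7 sits C8, which bears a hydroxyl group and is double-bonded to N6. N6 in turn carries a methyl group. In the product `C#[C:9][N:6](C)/[C:8](O)=[CH:7]\N` the ethynyl group stands on nitrogen. The bond N6-C9 forms and the bond C7-C9 breaks. In the drawing, C7-C8 rises to a double bond and C8-N6 drops to a single bond. The four atoms C9, C7, C8 and N6 make up the ring of the transition state, so the ethynyl carbon has to cross over a three-atom chain.

What would one expect from these drawings alone? The forecaster reasoned that a shift of one group across three atoms should be intrinsically difficult. It reasoned that the second pi system of the ethynyl carbon could touch both ends of the chain at once, and that this should ease the cost compared with a saturated migrating group. The forecaster pictured C9 roughly equidistant from C7 and N6 at the top, so the two bonds should change together. It thought that the energy change overall should be small, so the transition state should sit in the middle of the path. The forecaster expected one continuous stage with no plateau on the way.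

Now to the path itself, from the reactant end onward. Two conventions are needed. On energies, barriers are counted from the minimum at the reactant end of the path; unless something else is named they are given in electronic energy, in the gas phase, at B3LYP-D3(BJ)/def2-SVP. On bonding, by bond order is meant the Wiberg bond order in the IAO basis.

The thing to look at near the start of the stretch is how C9 stands between its old partner and its new one: at 24% of the stretch of the path in which the bonds change the electronic energy at B3LYP-D3(BJ)/def2-SVP in the gas phase is 75.8 kcal/mol above the minimum at the reactant end of the path, with N6-C9 at 1.76 Å (bond order 0.48), C7-C9 at 1.53 Å (0.88).

Where is the top of the hill? The calculation gives the transition state lies at 49% of the stretch of the path in which the bonds change. On the position: the blind forecast that the transition state would be central holds: judged by how far the bond changes have come, the transition state is central.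

How high is it? For the climb the calculation gives an 83.4 kcal/mol barrier in electronic energy above the minimum at the reactant end of the path at B3LYP-D3(BJ)/def2-SVP in the gas phase. Beside it stands an 85.3 kcal/mol barrier in electronic energy above the minimum at the reactant end of the path at ωB97M-V/def2-TZVP//B3LYP-D3(BJ)/def2-SVP in the gas phase. On the height: the blind forecast of 55.0 kcal/mol for the barrier in electronic energy above the minimum at the reactant end of the path at B3LYP-D3(BJ)/def2-SVP in the gas phase came out 28.4 kcal/mol too low.

Next comes the question of how the two bonds to C9 share the work. The calculation finds that N6-C9 is half changed at 30% of the stretch of the path in which the bonds change, and that C7-C9 is half changed at 50% of that stretch. On the sequence: the blind forecast that the two bonds would change together along the path does not hold: along the path N6-C9 changes before C7-C9. On the shape of the path: the forecast that the path would run in one stage holds: along the path the bonds change in one stage.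

What remains is the product end, where the ethynyl group has settled on nitrogen and the distance to its old carbon is the one to check: at 99% of the stretch of the path in which the bonds change the electronic energy at B3LYP-D3(BJ)/def2-SVP in the gas phase is 52.8 kcal/mol above the minimum at the reactant end of the path, with N6-C9 at 1.37 Å (bond order 1.07), C7-C9 at 2.48 Å (0.03).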